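Question: in the reaction `[CH3:8][OH:1].CC(C)[CH:6]=[O:4]>>[CH2:8]=[O:1].CC(C)[CH2:6][OH:4]`, which bonds change, and what barrier does the calculation give for the step?

Two bonds must form, H8-C6 and H1-O4, and two must break, H8-C8 and O1-H1. Both hydrogens that travel start on the one-carbon alcohol `[CH3:8][OH:1]`: H8 is one of the three hydrogens on C8, and H1 is the hydroxyl hydrogen on O1. Their destination is the aldehyde group of isobutyraldehyde, `CC(C)[CH:6]=[O:4]`, where C6 carries one hydrogen and the isopropyl group and is doubly bonded to O4. H8 goes to the carbon end of that double bond, and H1 goes to its oxygen end.

On the one-carbon side, C8 gives up H8 and O1 gives up H1, so C8-O1 rises to a double bond and the partner becomes formaldehyde, `[CH2:8]=[O:1]`. On the aldehyde side, C6-O4 drops to a single bond. C6 then bears two hydrogens and O4 bears the former H1, which gives isobutyl alcohol, `CC(C)[CH2:6][OH:4]`. Counted by type, each of C8 and O1 gives up a hydrogen, each of C6 and O4 takes one, and one carbon-oxygen double bond is exchanged for another. No carbon-carbon bond forms or breaks, and the isopropyl group comes through unchanged. The one-carbon alcohol is oxidised and the aldehyde is reduced, with no other reagent in the equation. The calculation treats all of these changes as a single step with one saddle point.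

No structure was relaxed in a solvent: each number there rests on single points at the gas-phase geometries and is set against the gas phase; energies are electronic, at B3LYP-D3(BJ)/def2-SVP, the barrier counted from the complex of the two partners; 0.5 kcal/mol or less counts as about the same.

The calculation gives this double hydrogen transfer a barrier of 32.4 kcal/mol in the gas phase.

In the conductor-like model acetonitrile lowers the barrier by 0.4 kcal/mol and toluene lowers it by 0.1 kcal/mol: both count as about the same as in the gas phase.

In SMD acetonitrile lowers the barrier by 1.0 kcal/mol and toluene lowers it by 0.5 kcal/mol: the second counts as about the same as in the gas phase.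

The two continuum models part most for acetonitrile: SMD gives a barrier 0.6 kcal/mol lower than the conductor-like model.

By charge is meant the IAO charge.

The named atoms are, as drawn, C8, O1, H8 and H1 of the one-carbon alcohol and C6 and O4 of the aldehyde group; at them H8-C6 and H1-O4 form, H8-C8 and O1-H1 break, C8-O1 rises to a double bond and C6-O4 drops to a single bond.

The named atoms bear 0.28 e less charge, whatever its sign, at the transition state than at the reactant end of the path.

In every 100 steps computed alike whose named atoms bear over 0.10 e less charge, signs aside, at the transition state, acetonitrile in the conductor-like model lowers the barrier in 30, raises it in 35 and leaves it about the same in 35: this step belongs to the 35 with about the same barrier; in SMD acetonitrile lowers this step's barrier.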